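`COc1ccc(S[C@:9]2([F:7])C=CC([N+](=O)[O-])=C[CH-]2)cc1`

The forecaster's opening thought concerned a single carbon. That carbon is C9 in `COc1ccc(S[C@:9]2([F:7])C=CC([N+](=O)[O-])=C[CH-]2)cc1>>COc1ccc(S[c:9]2ccc([N+](=O)[O-])cc2)cc1.[F-:7]`. The step drawn here, read from left to right, is an elimination step of a nucleophilic aromatic substitution (the halide leaves the sigma complex). The six-membered ring of the reactant holds the tetrahedral C9, which bears F7 and the sulfur atom. A formal negative charge sits on a ring carbon next to C9, and the nitro group stands para to C9. The sulfur also carries a para-methoxyphenyl ring. In the product C9 belongs to a benzene ring and F7 has left as fluoride. One bond changes on this list, and C9-F7 breaks.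

The forecaster reasoned that C9 would go back from tetrahedral to trigonal as the ring regained its aromatic sextet. The forecaster thought that fluoride would be a poor leaving group. The forecaster judged the carbon-fluorine bond to be strong and expected it to lengthen considerably before the ring could reclaim its electrons. The forecaster argued that the step would have a very large driving force, with an aromatic ring and a well solvated fluoride on the product side. It reasoned that the return of the aromatic ring would outweigh the hold of the para nitro group on the reactant. The forecaster concluded that this driving force would keep the barrier down. The forecaster guessed a value for that barrier and a value for the C9-F7 distance at the transition state. It also expected the transition state to be early.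

The calculation locates the saddle point of this cleavage with a single imaginary frequency of 344i cm-1. Energies come next, and one convention covers them: unless the sentence names something else, read every energy as electronic energy at ωB97X-D/def2-TZVP on geometries from B3LYP-D3(BJ)/ma-def2-SVP (with p functions on hydrogen) in a conductor-like polarizable continuum model of dimethyl sulfoxide and every barrier as measured from the reactant at its lowest located minimum; the geometries were optimised in that medium too. For the step as a whole, the computed balance is a reaction energy that comes to -9.8 kcal/mol in electronic energy between the separate, relaxed molecules of the two sides at ωB97X-D/def2-TZVP//B3LYP-D3(BJ)/ma-def2-SVP (with p functions on hydrogen) in a conductor-like polarizable continuum model of dimethyl sulfoxide. Between the two ends stands a barrier that comes to 4.4 kcal/mol in electronic energy above the reactant at its lowest located minimum at ωB97X-D/def2-TZVP//B3LYP-D3(BJ)/ma-def2-SVP (with p functions on hydrogen) in a conductor-like polarizable continuum model of dimethyl sulfoxide. The blind forecast of 8.0 kcal/mol for the barrier in electronic energy above the reactant at its lowest located minimum at ωB97X-D/def2-TZVP//B3LYP-D3(BJ)/ma-def2-SVP (with p functions on hydrogen) in a conductor-like polarizable continuum model of dimethyl sulfoxide came out 3.6 kcal/mol too high.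

The geometry of the breaking bond is the next question. The optimised path starts from a C9-F7 distance of 1.47 Å at the reactant end of the path and arrives at a C9-F7 distance of 1.73 Å at the transition state. The forecast of 1.85 Å for C9-F7 came out 0.12 Å too long, which counts as a hit.

Electronic structure remains. The bond orders are of Wiberg's kind, in the IAO basis and the charges are IAO charges, at B3LYP-D3(BJ)/ma-def2-SVP (with p functions on hydrogen). At one end of the bond the calculation places F7 with a charge of -0.41 e at the reactant end of the path, then F7 with a charge of -0.60 e at the transition state. The other end has C9 with a charge of 0.20 e at the reactant end of the path, then C9 with a charge of 0.13 e at the transition state. The saddle point shows C9-F7 with a bond order of 0.44. C9-F7 has made 39% of its change in bond order. The blind forecast that the transition state would be early holds: the saddle point is early.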